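`C(Oc1[n:5][n:9]2c(cc1C1CCC1)n[n:1][c:2]2-[c:8]1[c:3](ccc[c:6]1[F:7])[F:4])c1ncnn1C`

At the centre of this molecule, a five-membered ring and a six-membered ring are fused along the bond between N9 and a carbon. C2 of the five-membered ring carries a difluorophenyl ring through C8. N5 belongs to the six-membered ring and is bonded to N9, and that same ring bears a cyclobutyl group and, through an oxygen and a methylene, a methylated triazole ring.

`C(Oc1[n:5][n:9]2c(cc1C1CCC1)n[n:1][c:2]2-[c:8]1[c:3](ccc[c:6]1[F:7])[F:4])c1ncnn1C`

You asked: how much energy does that phenyl ring need to swing past the fused rings? Let us read the drawing first. The moving part is C2-C8. The step is a turn around the bond between two aromatic rings, through the flat form. Around C2-C8, N9 belongs to a fused ring, N1 is bare, C3 bears a fluorine and C6 bears a fluorine. Going through the plane brings N9 past C6 and N1 past C3. The neural network potential OrbMol v2 supplied energies and geometries. Before we open those results, let us hear the forecast made blind, from the drawing and the motion.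

The forecaster looked at both edges of the flat form and found trouble on each. On one edge, F4 pointed at N1, whose in-plane lone pair repelled the fluorine, although the wide exterior angles of a five-membered ring gave it some room. The other edge looked worse, with F7 beside the bridgehead N9 and N5 just beyond it, its lone pair aimed roughly at the incoming fluorine. The forecaster judged that conjugation between the electron-poor fused rings and the phenyl ring favoured flatness, but too weakly to offset those contacts, and pictured a strongly twisted minimum that stopped short of perpendicular as some overlap survived. Fluorine was small, which ruled out a locked axis, yet the electrostatic penalty at both edges seemed real, and the forecaster reasoned that the ring bonds would splay outward, with C2-C8 bending away from N5. The distant cyclobutyl and triazolylmethoxy groups were dismissed as bystanders, and the forecaster settled on a moderate barrier.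

Now to what the calculation found. The potential aims to copy ωB97M-V with def2-TZVPD. Geometry comes first. The twist about C2-C8 reads 0° at the top, against about 55° at the outset and about 60° at the finish. For the twist at the start the forecast stood at 60°, about 5° too wide. At the top the torsion N9-C2-C8-C3 comes to 180°. At the top, where N9 meets C6, N5···F7 is down to 2.54 Å. At the top, where N1 meets C3, N1···F4 is down to 2.54 Å. At the top the angle C2-C8-C6 comes to 127°; it is 122° at the outset and 122° at the finish. C2-C8 runs from 1.47 Å through 1.48 Å at the top to 1.47 Å.

That leaves your question. The measure is gas-phase electronic energy, from the starting form. The swing costs a 9.4 kcal/mol barrier. The barrier rests on one starting conformer. On the barrier the forecaster gave 9.0 kcal/mol, which is 0.4 kcal/mol too low. The end lies at 0.1 kcal/mol against the start, which counts as level. A turn in the opposite sense is equivalent in the drawing, as one ring is symmetric about the axis, and was not computed.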